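Groups first, straight off the drawing: `[CH2:2]=[N+:6]=[N-:9].CN(C)C(=O)[C:4](C)=[CH2:8]>>CN(C)C(=O)[C@:4]1(C)[N:9]=[N:6][CH2:2][CH2:8]1`. On the diazo side, C2 is a bare methylene end: it carries two hydrogens and is joined to the central nitrogen N6, and N6 is joined to the terminal nitrogen N9. N6 has the formal plus charge, N9 the formal minus charge, and neither nitrogen carries a substituent. On the alkene side the two ends differ. C8 is a methylene end with two hydrogens. C4 has no hydrogen at all: it carries a methyl group and the carbonyl carbon of a dimethylamide group. That carbonyl carbon stands directly next to C4, and the amide nitrogen sits on the carbonyl carbon with its two methyl groups.

As drawn, from left to right, this step is a 1,3-dipolar cycloaddition of a diazo compound to an alkene.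

What has to change between the two sides of the arrow? In the product C2 is bonded to C8 and N9 is bonded to C4, so two bonds form: C2-C8 and N9-C4. The two methylene ends end up joined to each other, and the terminal nitrogen ends up on the carbon with the methyl group and the amide. C2-N6, drawn double in the diazo compound, drops to a single bond. C8-C4, the double bond of the alkene, drops to a single bond. N6-N9 is drawn as a double bond on both sides of the arrow. The formal charges on N6 and N9 are gone in the product, which is drawn neutral at every atom. No bond is drawn as breaking, and no atom leaves: every atom of both molecules is in the product.

Walking round the product gives C4, N9, N6, C2, C8 and back to C4: a ring of five atoms with the nitrogen-nitrogen double bond inside it. C2 and C8 are ring methylene groups there, each with its two hydrogens. C4 has four different neighbours in the product: the methyl group, the amide carbonyl carbon, C8 and N9. The methyl group and the dimethylamide group are drawn the same on both sides. At the saddle point the reacting atoms form a ring of five atoms, and the amide carbonyl group is s-cis to the reacting C8-C4 double bond.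

How far a bond has come means the share that it has made of its change in Wiberg bond order between the path's two ends; energies are electronic, at B3LYP-D3(BJ)/def2-SVP, in the gas phase, counted from the complex of the two partners. The step has a barrier of 15.9 kcal/mol and a reaction energy of -22.6 kcal/mol. The saddle point has C2-C8 at 2.13 Å (bond order 0.41) and N9-C4 at 2.47 Å (bond order 0.21). At the saddle point the two forming bonds have come 32% of their way on the mean; its class, 657 steps computed alike, has a median of 34%, with eight of ten from 27% to 39%: this step lies inside that span. Cut in two at their median reaction energy, -23.3 kcal/mol, these steps part so: the more downhill half has its saddle points at a median of 32%, the other half at 37%: in this class the bonds have come less far at the saddle points of the more downhill steps; this step is of the less downhill half. Three classes computed alike, in the order of their median reaction energies, each with that median and with the median of how far the bonds have come at its saddle points: 223 steps of the kind a 1,3-dipolar cycloaddition of a nitrone to an alkyne: -43.3 kcal/mol, 31%; this step's own class, 657 steps: -23.3 kcal/mol, 34%; 42 steps of the kind a Chugaev elimination: +2.6 kcal/mol, 45%. A next step of this step's class has 7 points to allow for around the class's median: eight of ten or more of its steps keep within that; less far the more downhill that next step is. For steps of this kind the more reliable ωB97M-V/def2-TZVP puts the reaction energy about 8 kcal/mol lower than B3LYP-D3(BJ)/def2-SVP does, which would make it about -31 kcal/mol for this step. At ωB97M-V/def2-TZVP the median reaction energy for this step's class would be about -31 kcal/mol in place of -23.3 kcal/mol.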